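Reading the groups at the reacting atoms off the left side, `CC(C)([Si](C)(C)C)[CH:3]=[O+:5][BH3-:8]`: C3 bears one hydrogen and a quaternary carbon, and that quaternary carbon carries two methyl groups and a trimethylsilyl group, while B8 at the other end bears three hydrogens, H8 among them. The whole step as drawn is `CC(C)([Si](C)(C)C)[CH:3]=[O+:5][BH3-:8]>>CC(C)([Si](C)(C)C)[CH2:3][O:5][BH2:8]`. As drawn, from left to right, this step is a hydride shift from boron to carbon in the Lewis adduct of a borane and a carbonyl compound.

On the left stands one molecule, the adduct. In it O5 is the carbonyl oxygen, drawn with a double bond to C3 and a bond to B8. O5 carries a formal plus charge and B8 a formal minus charge. On the right stands one molecule too, an alkoxyborane, with no formal charge on any atom. Its oxygen O5 links C3 to B8, and B8 keeps two hydrogens. C3 holds two hydrogens on this side, the former H8 and the one it had. The new bond on the product side is H8-C3. The bond that is gone is B8-H8. C3-O5 drops to a single bond. Counting at each atom: B8 has four bonds on the left and three on the right, C3 has three neighbours on the left and four on the right, and O5 has three bonds on the left, counting the double bond as two, and two on the right.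

Each reaction energy is the difference between the reactant and the product, each at its lowest located minimum: what the product side has, less what the reactant side has; in this class one molecule becomes another; the geometries, the harmonic frequencies and the energies all come from one level, B3LYP-D3(BJ)/def2-SVP in the gas phase. This step has an electronic reaction energy of -31.6 kcal/mol; with zero-point energy it stands at -29.3 kcal/mol: a correction of +2.3 kcal/mol. The correction is a change in zero-point energy, the energy that every vibration keeps even at absolute zero: no molecule is gained or lost here, so the correction reflects stiffer or softer vibrations, not more or fewer of them. Over 14,077 computed steps of every class in which one molecule becomes another (up to 26 non-hydrogen atoms), the correction has a median of 0.0 kcal/mol, and four in five lie between -0.9 kcal/mol and +1.8 kcal/mol; for any such step of a class not counted here the electronic reaction energy stands as the estimate; margin 1.8 kcal/mol. Narrowed to this class (253 counted steps) the median correction is +2.6 kcal/mol and four in five fall between +2.1 kcal/mol and +2.8 kcal/mol; the step told here stands inside that range. With the class known, add 2.6 kcal/mol to a further step's electronic reaction energy to get the one with zero-point energy, with a margin of 0.5 kcal/mol (how far that range reaches from its median); such a margin covers the correction alone and says nothing of how accurate either reaction energy is. Here the rule by the count of molecules leaves -31.6 kcal/mol as it stands, and the calculation gives -29.3 kcal/mol: a gap of 2.3 kcal/mol, outside that rule's margin of 1.8 kcal/mol. With the class's median instead, -31.6 kcal/mol plus 2.6 kcal/mol makes -29.0 kcal/mol, 0.3 kcal/mol away from the computed -29.3 kcal/mol, inside the class's margin of 0.5 kcal/mol; on this step the class's rule is the closer of the two.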